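Notes for later, drawings up front. Drawn out, the first reaction is `C[CH:7]=[C:12]=O.C[C:10](N)=[O:11]>>C[C:10]1(N)[O:11][C:12](=O)[CH:7]1C` and the second reaction is `O[CH:1]=[CH2:5].[OH:8][CH:9]=[CH2:13]>>O[CH:1]([CH3:5])[CH2:13][CH:9]=[O:8]`. Keep both in view and read every atom off them.

Start with the first reaction. What goes in is methylketene, `C[CH:7]=[C:12]=O`, and acetamide, `C[C:10](N)=[O:11]`. In methylketene the chain runs from a methyl group to C7, which carries one hydrogen, and on to C12, which is doubly bonded to C7 on one side and to its own oxygen on the other. Acetamide has C10 in the middle, bearing a methyl group, an amino group and a double bond to O11.

Two bonds form. C10-C7 joins the amide carbon to the hydrogen-bearing ketene carbon. O11-C12 joins the amide oxygen to the central ketene carbon. C7-C12 drops to a single bond. C10-O11 drops to a single bond. Every atom stays in the product, and every hydrogen stays on the atom it started on. What is there at the end that was not there at the start is a ring of four atoms: C10, O11, C12 and C7. C12 keeps its outer oxygen as a carbonyl group, so the ring is a cyclic ester, a lactone. C10 is now a ring carbon holding its methyl group, its amino group, O11 and C7. C7 holds its methyl group and its hydrogen. At the saddle point the reacting atoms form a ring of four atoms.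

The level is ωB97M-V/def2-TZVP on geometries from B3LYP-D3(BJ)/def2-SVP in the gas phase throughout; each barrier is counted from the separated molecules. Temperature 298.15 K; zero-point and thermal terms from a frequency calculation at B3LYP-D3(BJ)/def2-SVP. From electronic energy to free energy, the first reaction's barrier in kcal/mol reads 25.7 (electronic energy), 28.0 (zero-point energy added), 26.6 (enthalpy), 41.9 (free energy, harmonic, 1 atm), 39.6 (free energy, low modes after Grimme, 1 M).

Now the second drawing. Ethenol goes in on each side of the plus sign, once as `O[CH:1]=[CH2:5]` and once as `[OH:8][CH:9]=[CH2:13]`. In the one, C1 carries a hydroxyl group and a double bond to the methylene end C5. In the other, C9 carries the hydroxyl oxygen O8, with its hydrogen H8, and a double bond to the methylene end C13.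

Two bonds form here as well. C1-C13 joins the hydroxyl-bearing carbon of the one ethenol to the methylene end of the other. C5-H8 puts the hydroxyl hydrogen of the second ethenol on the methylene end of the one bearing C1. O8-H8 breaks. C9-O8 rises to a double bond. C13-C9 drops to a single bond. C1-C5 drops to a single bond. At the saddle point the reacting atoms form a ring of six atoms: C1, C5, H8, O8, C9 and C13. The product is an open chain of four carbons, a hydroxy aldehyde. C5 is now a methyl group on C1, C1 still carries its hydroxyl group, C13 is a methylene link between C1 and C9, and C9 with O8 is the aldehyde group.

The barrier of the second reaction, kind by kind, in kcal/mol: 24.8 (electronic energy), 23.4 (with zero-point energy), 22.5 (enthalpy), 35.0 (free energy, harmonic, 1 atm), 33.3 (free energy, low modes after Grimme, 1 M). At 298.15 K a move of the standard state from 1 atm to 1 M takes 1.9 kcal/mol (RT ln 24.46) off both free-energy barriers: two molecules become one saddle point in each reaction. What is left of the last step once the standard state is set aside, about -0.5 in the first reaction and about +0.1 kcal/mol in the second, is the low modes' treatment after Grimme.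

Back to the drawings. In the ketene and amide pair the hydrogens sit on the two methyl groups, on C7 and on the amino group, and each stays on its atom. In the ethenol pair the hydrogens sit on the hydroxyl groups and the vinyl carbons, and H8 is the one that moves. Each reaction builds one new carbon-carbon bond and one further new bond: to oxygen in the first reaction, to hydrogen in the second. Nitrogen appears in the first reaction alone. Each product holds a carbonyl group, a lactone carbonyl in the first reaction and an aldehyde in the second. Set the closed lactone next to the open hydroxy aldehyde, and one or more of the bonds that form or break in the second reaction end at a hydrogen atom, in the first reaction none does; both start from two molecules and end as one; the two are paired because their electronic barriers lie within 5.0 kcal/mol, their heavy atoms within three, they share no molecule and are not of one class. In electronic energy the two barriers lie within 1.0 kcal/mol of each other; in free energy (low modes after Grimme, 1 M) the first reaction's is the higher by 6.3 kcal/mol. Step by step, the first reaction's barrier less the second's changes by +3.7 with zero-point energy, by -0.5 on the way to enthalpy, by +2.8 on the way to free energy and by -0.6 kcal/mol in the last step: together +5.4 kcal/mol, from +0.9 kcal/mol in electronic energy to +6.3 kcal/mol in free energy (low modes after Grimme, 1 M); a plus raises the first reaction's barrier against the second's. The largest of the four parts is that of zero-point energy; among pairs of this kind (a hydrogen at the changing bonds in one reaction alone; both from two molecules to one) chosen as this one is, computed alike, in which one step leads at all, it is that step in 57 of every 100; the parts of zero-point energy and of the last step have opposite signs. Zero-point energy shifts the second reaction's barrier by -1.4 and the first reaction's by +2.3 kcal/mol; the lower of the two steps is the second reaction's. In the second reaction's drawing, O8-H8 is the hydroxyl bond of the ethenol that bears C9 and C13, and it breaks with H8 going across to C5. Counted off the drawings, the first reaction has nine bonds to hydrogen at its start and the second eight. The first reaction has nine modes above 2,500 cm-1 in the two separate molecules and nine at the saddle point; the second has eight and seven; in both the first count equals the number of bonds to hydrogen atoms; the second reaction has one such mode fewer at its saddle point and one bond to hydrogen that breaks, O8-H8; the first reaction has none fewer and none that breaks. The first reaction's zero-point step has -0.2 from the modes above 2,500 cm-1 and +2.5 kcal/mol from all other modes together, the second's -5.8 and +4.4 kcal/mol: the part of the modes above 2,500 cm-1 is the lower in the second reaction. In this pair, as in 67 of 100 of its kind, the lower zero-point step is that of the reaction with a hydrogen among the atoms whose bonds form or break; here every pair of the kind is counted, whichever step leads, and only the two zero-point steps are compared. The modes above 2,500 cm-1 are the stretches of the bonds to hydrogen; in the second reaction the hydrogen whose bond breaks has no such stretch at the saddle point, and that stretch's zero-point energy comes off the barrier; of the gap of 5.6 kcal/mol that the modes above 2,500 cm-1 put between the two zero-point steps, all other modes together close 1.9 kcal/mol again.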